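`CO[CH2:2][C:4]1([N+:6](=[O:3])[O-:7])CCCC1`

A methoxy group sits on C2 and a nitro group on C4, and C2 and C4 are neighbours in the drawing: `CO[CH2:2][C:4]1([N+:6](=[O:3])[O-:7])CCCC1>>CO[CH:2]=[C:4]1CCCC1.[N:6](=[O:3])[OH:7]`.

As drawn, from left to right, this step is a five-centre loss of nitrous acid from a nitroalkane.

What is the molecule on the left? It is a substituted cyclopentane, with a ring of five carbons. C4 is a ring atom that bears no hydrogen: beside its two ring neighbours it carries N6 of the nitro group and the methoxymethyl arm, whose carbon is C2. C2 carries the methoxy oxygen and two hydrogens, one of them H2. In the nitro group, N6 has a formal positive charge, O7 has a formal negative charge, and O3 is doubly bonded to N6.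

What stands on the right? There are two molecules. One is the alkene `CO[CH:2]=[C:4]1CCCC1`, in which C2 bears the methoxy oxygen and one hydrogen, and C4 bears its two ring neighbours. The other is nitrous acid, `[O:3]=[N:6][OH:7]`, with O3 doubly bonded to N6, O7 singly bonded to N6, the former H2 on O7, and no formal charges.

Which bonds are gone, and which are new? H2-C2 breaks, and C4-N6 breaks. H2 passes from C2 to O7, where H2-O7 forms. C2-C4 rises to a double bond.

Each reaction energy is taken between the separate, relaxed molecules of the two sides; the comparison is of electronic energies in the gas phase; the two levels differ in how the energy is computed, not in the structures: the geometries are those of B3LYP-D3(BJ)/def2-SVP.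

This step's reaction energy reads 24.6 kcal/mol at B3LYP-D3(BJ)/def2-SVP and 20.4 kcal/mol at ωB97M-V/def2-TZVP; that is a shift of -4.2 kcal/mol.

Among the 94 steps counted for this class, the median shift is -5.3 kcal/mol and eight of ten fall between -6.1 kcal/mol and -4.4 kcal/mol; this step is among those counted and lies over that span.

On a further step of the class, the estimate of the reaction energy at ωB97M-V/def2-TZVP is the value at B3LYP-D3(BJ)/def2-SVP less 5.3 kcal/mol, usually to within 0.9 kcal/mol, as far as that span reaches from the median; it is the shift's spread that the margin measures: how near either level comes to the true value is another matter.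

This step by the rule: 24.6 kcal/mol less 5.3 kcal/mol comes to 19.3 kcal/mol; the value computed at ωB97M-V/def2-TZVP is 20.4 kcal/mol; the two values lie 1.1 kcal/mol apart, outside the margin; without the median shift the two values lie 4.2 kcal/mol apart.

How often such an estimate holds was counted on some computed cases of the class; for further cases it may hold less often.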